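`[Cl:9][C:1][Cl:7].C[Si](C)(C)CC[C:6]#[CH:2]`

Question: how far along its path does the saddle point of the step below lie, how does that position go with the reaction energy, and does this step go with its class?

Answer: C1 is a carbon that bears two chlorine atoms, Cl7 and Cl9, and nothing else, with no hydrogen and no carbon group on it. The other two reacting atoms are the carbons of a triple bond at the end of a chain. C2 is the terminal carbon and bears one hydrogen. C6 is the internal carbon and bears a chain of two methylene groups, and the far methylene group carries a trimethylsilyl group. Those two methylene groups stand between the silicon and C6, so the silicon is bonded to neither alkyne carbon. The two alkyne carbons therefore bear different groups: a hydrogen on C2, the silyl-ended chain on C6.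

The reaction as drawn is `[Cl:9][C:1][Cl:7].C[Si](C)(C)CC[C:6]#[CH:2]>>C[Si](C)(C)CC[C:6]1=[CH:2][C@:1]1([Cl:9])[Cl:7]`. The step drawn here, read from left to right, is an addition of a singlet carbene to an alkyne (a cyclopropene forms).

On the left stand two separate molecules, neither with a formal charge on any atom. On the right stands one molecule, also without formal charges. Two bonds form in this step, C1-C2 and C1-C6, and both start from the same carbon, C1. No bond breaks as drawn. C2-C6 is drawn as a triple bond on the left and as a double bond on the right.

The product holds a three-membered ring. The atoms of that ring are C1, C2 and C6, and its double bond lies between C2 and C6. C1 is bonded to four atoms in the product: Cl7, Cl9, C2 and C6. C2 still bears its hydrogen, and C6 still bears its chain. The two methylene groups and the trimethylsilyl group are drawn the same on both sides, and no bond among them changes.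

Energies are electronic, at B3LYP-D3(BJ)/def2-SVP in the gas phase, counted from the complex of the two partners; how far a bond has come means the share made of its change in Wiberg bond order between the path's two ends. This step's barrier is 3.6 kcal/mol and its reaction energy -67.1 kcal/mol. The saddle point has C1-C2 at 2.55 Å (bond order 0.29) and C1-C6 at 2.13 Å (bond order 0.29). The 45 steps of its class, computed alike, have a median of 26% for how far the two forming bonds have come at the saddle point, and eight of ten lie between 18% and 31%; here it is 27% on the mean: this step lies inside that span. Up to a reaction energy of -66.8 kcal/mol, their median, these steps make up the more downhill half, with saddle points at a median of 26%; the other half at 24%: in this class the two halves do not part clearly; this step is of the more downhill half. Three classes computed alike, in the order of their median reaction energies, each with that median and with the median of how far the bonds have come at its saddle points: this step's class, 45 steps: -66.8 kcal/mol, 26%; a Wolff rearrangement, 90 steps: -23.2 kcal/mol, 40%; a [1,7]-sigmatropic hydrogen shift, 67 steps: -3.7 kcal/mol, 49%. At the more reliable ωB97M-V/def2-TZVP the median reaction energy for the Wolff rearrangement would be about -33 kcal/mol in place of -23.2 kcal/mol.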